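In the drawing `COC(=O)[C@:2]12[C@H]([N+](=O)[O-])[C@H](C)[C@H:8]([CH:1]=[CH:4]1)[O:7][C:3]2=O>>COC(=O)[C:2]1=[CH:4][CH:1]=[CH:8][C@@H](C)[C@H]1[N+](=O)[O-].O=[C:3]=[O:7]`, the molecule on the left has a methyl ester group on C2, a quaternary carbon that is also joined to the alkene carbon C4, the carbonyl carbon C3 and a ring carbon bearing a nitro group. C8 carries one hydrogen and is joined to the alkene carbon C1, the ring oxygen O7 and a ring carbon bearing a methyl group. The carbons with the nitro and methyl groups are neighbours, and they make one link between C2 and C8. C1 and C4 make a second link, joined by a double bond and each carrying one hydrogen. C3 and O7 make the third link, a cyclic ester with a carbonyl oxygen on C3.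

The reaction removes that third link. C2-C3 breaks and C8-O7 breaks, and C3 departs with both its oxygens as carbon dioxide, in which O7-C3 rises to a double bond. C4-C1 drops to a single bond. C2-C4 rises to a double bond, which leaves the ester group on a double-bonded carbon, and C1-C8 rises to a double bond, which leaves C8 with its one hydrogen. The remaining molecule is a ring of six carbons with two double bonds in it.

Of this reaction's class 42 reactions are computed by us and summarised on a card (the numbers of one class's reactions, counted together); each is, as drawn, a retro-Diels-Alder loss of carbon dioxide from the bicyclic adduct of a 2-pyrone and an alkene; these reactions all start from the adduct of a 2-pyrone and a 1,2-disubstituted alkene. All energies here are electronic, at ωB97M-V/def2-TZVP//B3LYP-D3(BJ)/def2-SVP in the gas phase, and a barrier is measured from the minimum at the reactant end of the path. The card's barriers: median 38.3 kcal/mol; eight in ten from 35.5 kcal/mol to 39.2 kcal/mol. The card's test on itself: each member is left out in turn and given the median of the others; the mean absolute error is 1.2 kcal/mol, and 76% of the estimates lie within two kcal/mol. The estimate for this reaction is 38.3 kcal/mol: the median of the members beside it. This reaction's barrier from the calculation itself is 35.1 kcal/mol. The range of eight in ten of the card's barriers has this one under its lower end. Estimate and calculation lie 3.2 kcal/mol apart, the estimate too high; on the mean the card errs by 1.2 kcal/mol, so this miss is the larger. At the saddle point, for C2-C3 eight of ten of the card's reactions have 1.77 Å to 1.89 Å, the card estimates 1.79 Å, and the calculation gives 1.85 Å; for C8-O7 eight of ten of the card's reactions have 2.08 Å to 2.22 Å, the card estimates 2.18 Å, and the calculation gives 2.12 Å.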